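`Br[C:4]([CH:3]=[CH2:9])=[CH2:5].COC[CH:8]=[O:6]>>COC[C@@H:8]1[CH2:9][CH:3]=[C:4](Br)[CH2:5][O:6]1`

`Br[C:4]([CH:3]=[CH2:9])=[CH2:5].C1CC1[CH:8]=[O:6]>>Br[C:4]1=[CH:3][CH2:9][C@@H:8](C2CC2)[O:6][CH2:5]1`

Each of the two reactions drawn here, read from left to right, is a hetero-Diels-Alder reaction of a diene with a heterodienophile.

A single group separates the two reactions: the substituent on the aldehyde carbon C8, a methoxymethyl group in the methoxymethyl member and a cyclopropyl group in the cyclopropyl member. The diene in each reaction is the same bromobutadiene, a chain of four carbons, C9, C3, C4 and C5, with double bonds C9-C3 and C4-C5 and a bromine atom on C4. The heterodienophile is an aldehyde: methoxyacetaldehyde in the methoxymethyl member and cyclopropanecarbaldehyde in the cyclopropyl member, each with the double bond C8-O6. Two bonds form in both reactions: C9-C8 joins the vinyl end of the diene to the carbonyl carbon, and C5-O6 joins the methylene end next to the bromine-bearing carbon to the carbonyl oxygen. None of the drawn bonds breaks outright. C9-C3, C4-C5 and C8-O6 each drop to a single bond, and C3-C4 rises to a double bond. The varied group sits directly on C8, an atom that gains a bond. Each product is a dihydropyran, a ring of six atoms made up of O6, C5, C4, C3, C9 and C8, with bromine on the alkene carbon C4 and the varied group on the new stereocentre C8.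

The zero of both barriers is the separated molecules; no structure is optimised anew for either level: the geometries are those of B3LYP-D3(BJ)/def2-SVP; the barriers are given in electronic energy, in the gas phase; at 1.0 kcal/mol or less a gap counts as too close to call.

The methoxymethyl member's barrier stands at 20.2 kcal/mol and the cyclopropyl member's at 26.0 kcal/mol at B3LYP-D3(BJ)/def2-SVP; the methoxymethyl member's is the lower by 5.8 kcal/mol.

At ωB97M-V/def2-TZVP, the methoxymethyl member has a barrier of 25.5 kcal/mol and the cyclopropyl member one of 30.8 kcal/mol; the gap is 5.3 kcal/mol, and the lower barrier is the methoxymethyl member's.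

The methoxymethyl member's barrier moves by +5.3 kcal/mol from B3LYP-D3(BJ)/def2-SVP to ωB97M-V/def2-TZVP, the cyclopropyl member's by +4.8 kcal/mol; the gap, the cyclopropyl member's barrier less the methoxymethyl member's, goes from +5.8 kcal/mol to +5.3 kcal/mol: a move of 0.5 kcal/mol.

Taking the counted pairs of the class together, 509 pairs of 516 reactions, by size, the median move is 5.1 kcal/mol for a barrier and 0.5 kcal/mol for a gap, and eight gaps of ten move by 0.9 kcal/mol or less; where the gap is called at B3LYP-D3(BJ)/def2-SVP, in 357 pairs, the order holds at ωB97M-V/def2-TZVP in 331, turns in 1 and is too close to call in 25; this pair is one of those counted.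

If a further pair of this class is in question, the gap at ωB97M-V/def2-TZVP is estimated as the gap at B3LYP-D3(BJ)/def2-SVP, plus or minus 0.9 kcal/mol in eight cases of ten; a single barrier is another matter: its median move, 5.1 kcal/mol, is at least twice the gap's, 0.5 kcal/mol; the 0.9 kcal/mol comes from the spread of the gaps' moves and says nothing of the error of either level.

Worked on this pair: a move of 0.5 kcal/mol, within the allowance of 0.9 kcal/mol; and the order stands: the lower barrier is the methoxymethyl member's at B3LYP-D3(BJ)/def2-SVP and at ωB97M-V/def2-TZVP.

How often such an estimate holds was counted on some computed cases of the class; for further cases it may hold less often.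

Each member's transition state is the exo one; the endo paths are not compared here.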